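How high is the barrier for this nickel alkyl to pass a hydrogen to its metal? Let us begin with the drawing: `[Ni:4]([CH2:3][CH2:5]c1ccc(/C=C/S(=O)(=O)c2cccc(F)c2)nc1)([Cl:2])<-[C:6]1N(c2c(C)cc(cc2C)C)C=CN1c1c(C)cc(C)cc1C>>[NiH:4]<-1(<-[C:6]2N(C=CN2c2c(cc(cc2C)C)C)c2c(cc(cc2C)C)C)(<-[CH:5](c2ccc(nc2)/C=C/S(=O)(=O)c2cc(ccc2)F)=[CH2:3]1)[Cl:2]`. What happens here is the loss of a beta hydrogen from a nickel alkyl to the metal. The alkyl is bound through C3, and C5 next to it bears a pyridine ring that carries a vinyl sulfone with a fluorophenyl group. The neural network potential OrbMol v2 produced both geometries and energies. The ligands on Ni4 at the start include a dimesityl imidazolylidene carbene and chloride. As drawn, Ni4-H5 forms while C5-H5 breaks; C5 joins Ni4 as part of the bound alkene. C6 and Cl2 stay on Ni4 across the drawing, and C3 stays on it too, as the other alkene carbon. At the start H5 and C5 are held by Ni4 in an agostic contact, which the drawing leaves out.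

The forecaster had the structures, the type of step, the method and a remark on the start, but no number. The forecaster began from a side-on complex in which much of the approach to the metal had already been paid for, and what remained was a short slide of H5 from C5 onto Ni4 while C3-C5 took on alkene character. No ligand needed to leave, it reasoned, as the contact itself held the open site on a neutral, low-coordinate nickel. The strong donor C6 sat opposite C3 and loosened the hold of Ni4 on C3, which it took as help for turning the alkyl into a bound alkene. The forecaster judged that chloride, a modest donor, kept the metal hungry for electrons and the contact strong, and that this stabilisation had to be given up on the way. The electron-poor pyridine ring on C5 seemed to make H5 a little more acidic and to support the growing alkene, trimming the climb slightly, while the mesityl groups mattered only mildly. Nickel complexes with such contacts tended to cross easily, so it settled on a small barrier. With the contact already short, it placed the saddle point fairly late, with Ni4-H5 only slightly beyond its final hydride length.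

Now turn to what the calculation found. All three points were computed with paired spins, as a singlet. At the start C3 stands across Ni4 from C6, at the end the former H5 from Cl2, and no rearranged form was computed. Ni4-H5 is 1.61 Å in the reactant form, 1.44 Å at the saddle point and 1.44 Å in the product form. On Ni4-H5 in the transition structure the forecaster said 1.47 Å, which is 0.03 Å too long. C5-H5 is 1.22 Å in the reactant form, and Ni4-C5 is 2.11 Å in the reactant form. The saddle-point length of C5-H5 is left out, as the method fixes it less well. In the reactant form Ni4-C3 is 1.88 Å, at the saddle point 2.00 Å. In the reactant form C3-C5 is 1.48 Å, at the saddle point 1.40 Å, in the product form 1.36 Å. Ni4-C6 moves from 1.96 Å in the reactant form to 1.91 Å at the saddle point and to 1.87 Å in the product form, and Ni4-Cl2 passes from 2.17 Å in the reactant form to 2.23 Å in the transition state and to 2.26 Å in the product form. The angle C3-Ni4-Cl2 passes from 97° through 92° at the saddle to 89°. This is a single step of the cycle, from a complex treated as formed. That leaves the student's question. OrbMol v2 aims to copy ωB97M-V/def2-TZVPD; a small network taught at this level on like steps corrected its electronic energies. Now read the energies. The measure is gas-phase electronic energy, from the starting form. The step has a barrier that comes to 3.3 kcal/mol. The barrier belongs to a single starting conformer. On the barrier the forecaster gave 5.0 kcal/mol, which is 1.7 kcal/mol too high. End minus start comes to 0.5 kcal/mol, and the two count as level. One barrier of the step, forward or back, lies near the error of the method. Zero-point energy is not part of the electronic energies, while a hydrogen moves in this step.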